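The groups on and next to the reacting atoms can be read straight from the drawing: `CC(C)(C1CC1)[C:8]#[CH:1].C1CO[BH:2]O1>>CC(C)(C1CC1)[C:8](=[CH2:1])[B:2]1OCCO1`.

As drawn, from left to right, this step is a hydroboration of an alkyne by a free monomeric borane, boron and hydrogen adding to one side over four centres.

Two molecules stand on the left. The alkyne `[CH:1]#[C:8]C(C)(C)C1CC1` ends in C1, which carries one hydrogen and is triple-bonded to C8. C8 has one further neighbour, a carbon that bears two methyl groups and a cyclopropyl ring. The borane `[BH:2]1OCCO1` is a five-membered ring made of B2, two oxygens and two methylene carbons. Both oxygens are bonded to B2, and H2 is the third atom on B2, the hydrogen that reacts. One molecule stands on the right, the alkene `[CH2:1]=[C:8]([B:2]1OCCO1)C(C)(C)C1CC1`. The C8-B2 bond is new, and it places the boron ring on the inner alkene carbon, right beside the carbon with the two methyl groups and the cyclopropyl ring. The C1-H2 bond is new as well, and C1 is now a methylene end, holding the former H2 and the hydrogen it had in the alkyne. The B2-H2 bond is gone. C8-C1 is drawn as a double bond in this product, and C8 carries no hydrogen.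

Electronic energies in the gas phase are used throughout; each reaction energy is taken between the separate, relaxed molecules of the two sides; the geometries come from B3LYP-D3(BJ)/def2-SVP and stay the same at both levels.

This step's reaction energy is -49.1 kcal/mol at B3LYP-D3(BJ)/def2-SVP and -45.3 kcal/mol at ωB97M-V/def2-TZVP; the shift is +3.8 kcal/mol.

Over 155 counted steps of this class, the shift has its median at +3.7 kcal/mol; +2.9 kcal/mol to +4.3 kcal/mol holds eight of ten; this step, one of those counted, lies inside that span.

Given a further step of the class, the class's rule gives that step's reaction energy at ωB97M-V/def2-TZVP as the one at B3LYP-D3(BJ)/def2-SVP plus 3.7 kcal/mol; 0.8 kcal/mol is the margin (how far that span reaches from its median); the margin is on the shift between the two levels alone, not on how accurate either level is.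

For this step the rule yields -49.1 kcal/mol plus 3.7 kcal/mol, that is -45.4 kcal/mol, where ωB97M-V/def2-TZVP gives -45.3 kcal/mol, 0.1 kcal/mol away, inside the margin; the rule aside, 3.8 kcal/mol separates the value at B3LYP-D3(BJ)/def2-SVP from the value at ωB97M-V/def2-TZVP.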